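The forecaster could see the structures and the bonds that change, and no number of the calculation. The drawing is this: `O=[c:7]1[o:6][n:2][c:9]([CH2:8]c2ccc(-c3ccoc3)cc2)[o:5]1>>O=[C:7]=[O:6].c1cc(-c2ccc([CH2:8][N:2]=[C:9]=[O:5])cc2)co1`. The step drawn here, read from left to right, is a loss of carbon dioxide from a dioxazolone to an isocyanate (the Lossen type).

What must change? The reactant holds a five-membered ring of two carbons, two oxygens in the ring and one nitrogen. C7 carries the carbonyl oxygen, and C9 carries C8, the methylene carbon of the aryl side chain. On the product side C7 leaves with O6 as carbon dioxide, and O5 stays on C9. C8-N2 forms, and C8-C9, N2-O6 and C7-O5 break.

Where should the transition state lie? The forecaster argued that losing carbon dioxide from a fragile ring should favour a saddle point near the reactant. It reasoned that the migrating carbon would need to start moving before the ring had opened, and that this should pull the transition state toward the middle. The forecaster judged the transition state central.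

What should the saddle point look like? The forecaster reasoned that C7-O5 should be clearly stretched and that C8-N2 should be only beginning to form. The forecaster thought C8 would still sit mostly on C9.

How high should the barrier be? The forecaster reasoned that three bonds breaking at once should cost energy that the forming C8-N2 could repay only in part at the saddle point.

How long is the new bond on its way? The finished bond comes to C8-N2 at 1.45 Å at the product end of the path. The calculation has C8-N2 at 2.24 Å at the transition state. The forecast of 2.25 Å for C8-N2 was 0.01 Å too long, which counts as a hit.

What of the ring bond to the carbonyl carbon? The optimised path runs from C7-O5 at 1.39 Å at the reactant end of the path to C7-O5 at 2.14 Å at the transition state. The forecast of 1.85 Å for C7-O5 was 0.29 Å too short.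

Two bonds remain. The ring also holds N2-O6 at 1.41 Å at the reactant end of the path, which becomes N2-O6 at 1.93 Å at the transition state. The migrating carbon begins with C8-C9 at 1.49 Å at the reactant end of the path, which becomes C8-C9 at 1.58 Å at the transition state.

How far has each bond come at the saddle point? Here by bond order is meant the Wiberg bond order in the IAO basis, by charge the IAO charge, at B3LYP-D3(BJ)/def2-SVP. C7-O5 stands at 80% of its change in bond order at the transition state, and N2-O6 stands at 65% of its change in bond order. C8-C9 stands at 21% of its change in bond order, and C8-N2 stands at 12% of its change in bond order. On average the four forming and breaking bonds stand at 44% of their change in bond order, with a synchronicity of 0.58 at the transition state. The blind forecast that the transition state would be central holds: this is a central transition state. The path runs in one stage.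

What happens to the charge on the two ring oxygens? The atom that stays on C9 goes from a charge of -0.30 e on O5 at the reactant end of the path to a charge of -0.48 e on O5 at the transition state. The atom that departs with C7 goes from a charge of -0.22 e on O6 at the reactant end of the path to a charge of -0.30 e on O6 at the transition state.

That leaves the energy. For what comes now, the level is M06-2X/def2-TZVP//B3LYP-D3(BJ)/def2-SVP in the gas phase and the energies are given in electronic energy, unless something else is named; a barrier is counted from the minimum at the reactant end of the path. In the calculation the balance of the step is a reaction energy in electronic energy between the minima at the two ends of the path at M06-2X/def2-TZVP//B3LYP-D3(BJ)/def2-SVP in the gas phase that comes to -41.1 kcal/mol. The climb to the saddle comes out as a barrier of 45.4 kcal/mol in electronic energy above the minimum at the reactant end of the path at M06-2X/def2-TZVP//B3LYP-D3(BJ)/def2-SVP in the gas phase. The blind forecast of 36.0 kcal/mol for the barrier in electronic energy above the minimum at the reactant end of the path at M06-2X/def2-TZVP//B3LYP-D3(BJ)/def2-SVP in the gas phase was 9.4 kcal/mol too low.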